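`[H]/N=[C:3]1\[CH2:1][CH:7]1[O:4]C`

C3-O4 forms, C3-C1 breaks, C7-O4 breaks and C7-C1 rises to a double bond in the reaction `[H]/N=[C:3]1\[CH2:1][CH:7]1[O:4]C>>[H]/N=[C:3](/[O:4]C)[CH:7]=[CH2:1]`. In this step, as in every member of its class, a carbon-oxygen bond forms, a carbon-carbon bond breaks, a carbon-oxygen bond breaks and a carbon-carbon single bond becomes a double bond; the members are steps that start from one molecule, all from two public data sets and recomputed here. The sorting looks at the changing bonds and at which of them share an atom, at nothing beyond in the molecule; the members hold up to 10 non-hydrogen atoms.

What is the reactant? Three carbons, C3, C1 and C7, make up a three-membered ring. C3 carries a double bond to an imine nitrogen outside the ring, and that nitrogen bears one hydrogen. C1 is a methylene carbon with two hydrogens. C7 bears one hydrogen and a methoxy group, whose oxygen is O4, joined to C7 on one side and to a methyl group on the other.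

Which atoms exchange partners? O4 is the atom that changes carbons, from C7 to C3, and the three-membered ring opens. At the saddle point, C3, O4, C7 and C1 form a ring of four atoms.

What is new in the product? It is an open-chain imidate: C3 now bears the methoxy group beside its imine nitrogen, and C7 and C1 form a vinyl group on C3, with C1 as its terminal methylene.

Both barriers count from the minimum at the reactant end of the path, at B3LYP-D3(BJ)/def2-SVP in the gas phase, with geometries and harmonic frequencies of that level; in this class one molecule passes through the saddle point. To the electronic barrier is added the change in zero-point energy, the energy that a molecule's vibrations keep even at absolute zero. With zero-point energy the barrier of this step reads 53.6 kcal/mol, in electronic energy 58.1 kcal/mol: they differ by the correction, -4.5 kcal/mol. Over 325 counted steps of the class: a median correction of -3.1 kcal/mol, -4.3 kcal/mol to -2.0 kcal/mol for four in five; this step's correction lies under that range. Taking 3.1 kcal/mol off the electronic barrier of each of these steps gave the one with zero-point energy to within 1.2 kcal/mol in at least four cases in five: the margin to keep. Applied here the rule yields 55.0 kcal/mol, the calculation 53.6 kcal/mol; that leaves 1.4 kcal/mol, which is outside the margin.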